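A: The forecaster saw the structures and was given the bonds that change. It saw no number of the calculation.

B: Show me the structures.

A: The step as drawn is `O(C)C(c1nc(ccc1)-c1nc2[c:1](c(ccc2cc1)Br)[O-:9])=O.[CH3:2][Cl:5]>>c12ccc([c:1](c2nc(cc1)-c1cccc(C(=O)OC)n1)[O:9][CH3:2])Br.[Cl-:5]`.

A: The drawing shows a substitution of halide by an aryloxide.

B: What can be read off the drawing?

A: O9 carries the formal negative charge and is bonded to the ring carbon C1. C2 is the methyl carbon, bonded to Cl5. O9-C2 forms and C2-Cl5 breaks. Chloride is the second product.

B: What did the forecaster make of the oxygen?

A: The forecaster reasoned that the charge on O9 would spread into the ring system. It expected the ring nitrogen, the bromine and the pyridine ring with its ester group to help stabilise that charge. The forecaster concluded that this should be a weak nucleophile for a bare anion.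

B: Anything pulling the other way?

A: The forecaster thought that the lone pair of the neighbouring ring nitrogen would repel the charge and raise the anion a little.

B: How did that become a barrier?

A: The forecaster expected the transition state to lie above the separated species in electronic energy. The forecaster argued that bringing two molecules together should add a free energy cost from lost translational and rotational entropy. Those two contributions should make up its barrier.

B: And the two changing bonds?

A: The forecaster reasoned that a strong carbon-oxygen bond would form and that chloride would be a stable anion. It pictured the breaking bond stretched beyond its usual length and the forming bond stretched beyond its length in the product.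

B: Now the calculation. How high is the barrier?

A: For the energies, barriers start from the separate molecules, in gas-phase free energy (1 atm, 298 K, Grimme's treatment of low modes), except where stated. Behind both energies and geometries stands OrbMol v2 (a neural network potential). The calculation yields a barrier of 18.3 kcal/mol. The blind guess of 15.0 kcal/mol for the barrier ended up 3.3 kcal/mol too low. The barrier comes from one initial conformer.

B: What does the saddle point look like?

A: Its geometry has an angle O9-C2-Cl5 of 176° in the transition structure. For the bonds, Wiberg bond orders and charges come from GFN2-xTB. The computed structure has a bond order of 0.35 for O9-C2 in the transition structure, a bond order of 0.52 for C2-Cl5 and a bond order of 1.40 for C1-O9.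

B: And the charge on the two partners?

A: In the computed picture, the substrate has given up charge at the transition state and the chloromethane has taken up charge at the saddle point.

B: Now the lengths. What about C2-Cl5?

A: The two computed structures give C2-Cl5 measuring 1.81 Å at the path's reactant end and C2-Cl5 at 2.27 Å in the transition structure. The forecast of 2.13 Å for C2-Cl5 was 0.14 Å too short.

B: And O9-C2?

A: Here the geometries give an O9-C2 separation of 1.45 Å at the product end and O9-C2 at 1.98 Å at the transition state. The forecast of 1.95 Å for O9-C2 lay 0.03 Å too short. The potential was built to copy ωB97M-V with def2-TZVPD.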